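I begin with the drawing: `O=c1o[cH:4][cH:3][cH:6][cH:2]1.CC(=O)[C:9](C)=[CH2:5]>>CC(=O)[C@:9]1(C)[C@H:4]2OC(=O)[C@H:2]([CH:6]=[CH:3]2)[CH2:5]1`. I read the neighbours of the reacting atoms. C4 is bonded to the ring oxygen. C2 is bonded to the ring carbonyl carbon. C3 and C6 lie between them and carry one hydrogen each. On the other partner, C9 bears a methyl group and an acetyl group. C5 is a methylene end, double-bonded to C9.

Now the bonds. C2-C5 forms. C4-C9 forms. That makes two new bonds. C5-C9 drops to a single bond, as do C2-C6 and C3-C4. C6-C3 rises to a double bond. C2 and C4 become the two bridgeheads, with the lactone as one bridge. The step drawn here, read from left to right, is a Diels-Alder reaction of a 2-pyrone with an alkene.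

Before any number, I set down the forecaster's reasoning. The forecaster reasoned that C5 would bond readily as the unsubstituted terminal carbon. It reasoned that C9 would trail as the future quaternary centre, and that C4-C9 would catch up late. It expected C2-C5 to change earlier. The forecaster judged the step strongly exothermic, so it expected an early transition state. The forecaster expected the methyl group on C9 and a lactone diene of limited activation to make the barrier high. It expected a single stage through one transition state.

Now I need numbers, and I fix my terms: unless something else is named, an energy here is an electronic energy at B3LYP-D3(BJ)/def2-SVP in the gas phase and a barrier is counted from the complex of the two partners. One more term: by bond order is meant the Wiberg bond order in the IAO basis, by charge the IAO charge.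

I watch the pair C2 and C5, and the pair C4 and C9. In the calculation, once 24% of the stretch of the path in which the bonds change lies behind, the electronic energy at B3LYP-D3(BJ)/def2-SVP in the gas phase has come to 14.6 kcal/mol above the complex of the two partners; C2-C5 measures 2.33 Å (bond order 0.19), C4-C9 measures 2.58 Å (0.10).

The transition state has the s-cis shape: the oxygen of the non-reacting carbonyl group on C9 stands on the same side of its bond to C9 as the double bond C5-C9.

Where does the transition state lie? The transition state is reached at 47% of the stretch of the path in which the bonds change.

How high is the climb? The calculation gives a barrier of 22.6 kcal/mol at ωB97M-V/def2-TZVP//B3LYP-D3(BJ)/def2-SVP in the gas phase, in electronic energy, above the complex of the two partners. Beside it stands a barrier of 20.0 kcal/mol at B3LYP-D3(BJ)/def2-SVP in the gas phase, in electronic energy, above the complex of the two partners. The blind forecast of 24.0 kcal/mol for the barrier in electronic energy above the complex of the two partners at B3LYP-D3(BJ)/def2-SVP in the gas phase came out 4.0 kcal/mol too high.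

On its place along the path: the blind forecast that the transition state would be early does not hold: at the transition state the two forming bonds stand, on average, at 41% of their change in bond order; under 40% counts as early and over 60% as late, so it is central; the per cent of the stretch measures something else, the place on the way.

Do C2-C5 and C4-C9 change together or one after the other? The blind forecast that C2-C5 would change before C4-C9 along the path has the numbers leaning in its favour: they put C2-C5 ahead, though not by enough on every measure for a firm call.

The forecast that the path would run in one stage holds: along the path the bonds change in one stage.

I go on along the path and return to C2-C5 and C4-C9. Once 51% of the stretch of the path in which the bonds change lies behind, the electronic energy at B3LYP-D3(BJ)/def2-SVP in the gas phase has come to 19.7 kcal/mol above the complex of the two partners; C2-C5 measures 2.00 Å (bond order 0.54), C4-C9 measures 2.31 Å (0.35).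

At 51% of that stretch the path is not yet at its end: the energy there lies 34.8 kcal/mol above the minimum at the product end of the path. The step carries a reaction energy of -15.1 kcal/mol at B3LYP-D3(BJ)/def2-SVP in the gas phase, in electronic energy, between the minima at the two ends of the path. With the geometries unchanged, a better level, ωB97M-V/def2-TZVP, gives this step a reaction energy of -22.5 kcal/mol.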